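Study notes, starting with the groups on and next to the reacting atoms as drawn: `CN(C)C(=O)[C:10]1=[CH:8][CH:6]=[CH:1][CH2:5][S:4](=O)(=O)[CH2:9]1>>CN(C)C(=O)[C:10](/[CH:8]=[CH:6]\[CH:1]=[CH2:5])=[CH2:9].O=[S:4]=O`.

As drawn, from left to right, this step is a cheletropic loss of sulfur dioxide from a 2,7-dihydrothiepine 1,1-dioxide to a hexa-1,3,5-triene whose middle double bond is cis along the chain.

In the reactant `CN(C)C(=O)[C:10]1=[CH:8][CH:6]=[CH:1][CH2:5][S:4](=O)(=O)[CH2:9]1`, a seven-membered ring, S4 carries two doubly bonded oxygens and has the methylene carbons C5 and C9 as its ring neighbours. C9 is bonded to C10, which bears the dimethylamide group through the carbonyl carbon, while C5 is bonded to C1, which carries one hydrogen. The ring double bonds are C8-C10 and C1-C6, joined by the single bond C6-C8. Two bonds break, C5-S4 and C9-S4, and S4 departs with its two oxygens as sulfur dioxide, `O=S=O`. C5-C1 rises to a double bond, C6-C8 rises to a double bond, and C10-C9 rises to a double bond. C1-C6 drops to a single bond, and C8-C10 drops to a single bond. The remaining molecule `[CH2:5]=[CH:1]/[CH:6]=[CH:8]\[C:10](=[CH2:9])C(=O)N(C)C` is an open chain of six carbons with methylene ends at C5 and C9, and the dimethylamide group is on C10, next to the C9 end.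

The geometries are those optimised in the gas phase, and a solvent model enters by single-point energies on them; every barrier is taken from the reactant at its lowest located minimum; barriers are told in electronic energy, at B3LYP-D3(BJ)/def2-SVP. For this step the calculation gives a barrier of 19.6 kcal/mol in the gas phase and of 20.2 kcal/mol in a conductor-like polarizable continuum model of toluene; the shift with the change of medium is +0.6 kcal/mol. Looking at all 137 counted steps of this class, the shifts centre on a median of +0.6 kcal/mol, with eight of ten inside +0.1 kcal/mol to +0.8 kcal/mol; this step, itself counted, lies within that span. For a further step that belongs to this class, add 0.6 kcal/mol to the value in the gas phase, and the result estimates that step's barrier in the conductor-like model of toluene; the margin on that is 0.5 kcal/mol (so far does the span reach from its median); no error of a continuum model is in that margin, only the spread of the shift; more than half of the median shift is margin here (0.5 kcal/mol of 0.6 kcal/mol): the direction carries to a further step, the size much less so. For the step at hand, 19.6 kcal/mol plus 0.6 kcal/mol gives 20.2 kcal/mol, the very value computed in the conductor-like model of toluene, to the tenth; with nothing added the gap would be 0.6 kcal/mol. B3LYP-D3(BJ)/def2-SVP puts this step's gas-phase barrier too low: on the same geometries ωB97M-V/def2-TZVP gives 35.9 kcal/mol.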